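The forecaster could see the structures and the list of bonds that change, but it could see no computed number. I begin with the same view. I write the step down: `c1cc(ccc1)CC(=O)C(/[C:2](=[CH:9]\CCc1ccccc1)[O:4][CH2:7][CH:6]=[CH2:1])=S(C)C>>C(C(=S(C)C)[C:2](=[O:4])[C@H:9]([CH2:1][CH:6]=[CH2:7])CCc1ccccc1)(=O)Cc1ccccc1`.

The step is a Claisen rearrangement of an allyl enol ether.

I read the reactant atom by atom. O4 bridges C2 and C7. C7 belongs to the allyl unit, with its double bond between C1 and C6. C2 is double-bonded to C9, and C9 carries the phenylethyl chain. C2 also bears a carbon bonded to sulfur and to a phenylacetyl group. The sulfur carries two methyl groups.

Now the changes, as drawn. C1-C9 forms. C7-O4 breaks. C2-C9 drops to a single bond, and O4-C2 becomes double. C1-C6 drops to a single bond, and C6-C7 rises to a double bond. In the product, C2 and O4 make a ketone. I am sure of that reading, and I move on to what the forecaster made of it.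

The forecaster reasoned that the sulfur-bearing carbon on C2 was a strong electron donor. It thought this donor would push electron density toward C9 and help expel the allyl unit. The forecaster expected the developing carbonyl at C2 and O4 to be favoured as well. That push should lower the barrier. The forecaster judged that the neighbouring ketone would tie up much of the charge on that carbon. It thought the twisted substituent would conjugate imperfectly with the enol ether. It expected the chain on C9 to add slight hindrance at the forming bond. Those limits should temper the acceleration. The forecaster pictured a dissociative transition state with bond breaking ahead of bond making. It expected the donor to promote this further. It expected C7-O4 to be stretched and C1-C9 to be long.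

I turn to the calculation. How high is the step? Gas-phase electronic energy is meant, counted from the minimum at the start of the path. Both energies and geometries were taken from OrbMol v2 (a neural network potential). The climb comes out as a 31.6 kcal/mol barrier. The blind forecast of 22.0 kcal/mol for the barrier proved 9.6 kcal/mol too low. The barrier belongs to one starting conformer.

How far have the shifting bonds changed at the saddle point? The bond orders are of Wiberg's kind, computed with GFN2-xTB. The enol part shows a bond order of 1.41 for C2-C9 in the transition state and a bond order of 1.29 for O4-C2. The allyl part shows a bond order of 1.37 for C6-C7 and a bond order of 1.53 for C1-C6.

The forming bond deserves a look of its own. I find a bond order of 0.35 for C1-C9 and a C1-C9 distance of 2.22 Å in the transition state. The forecast of 2.40 Å for C1-C9 lay 0.18 Å too long.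

That leaves the breaking bond. I note a C7-O4 distance of 1.43 Å in the path's first minimum. Next comes a bond order of 0.47 for C7-O4 in the transition state, with C7-O4 measuring 1.87 Å in the transition state. The guess of 2.05 Å for C7-O4 turned out 0.18 Å too long. The potential approximates ωB97M-V in def2-TZVPD. To agree with DFT on steps of this kind, the energy of the saddle point was lowered by three tenths of a kcal/mol.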